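`CS(=O)(=O)[N:7]=[N+:9]=[N-:3].C/[CH:5]=[CH:8]\OC(F)(F)F`

The substituents are the place to begin. N7 of the azide carries a methanesulfonyl group through its sulfur, N9 stands in the middle of the three nitrogens, and N3 at the outer end bears no substituent. On the alkene, C5 carries a methyl group and one hydrogen, while C8 carries one hydrogen and the oxygen of a trifluoromethoxy group. The two ends of the carbon-carbon double bond therefore differ, and so do the two ends of the azide. The step as drawn joins them: `CS(=O)(=O)[N:7]=[N+:9]=[N-:3].C/[CH:5]=[CH:8]\OC(F)(F)F>>CS(=O)(=O)[N:7]1[N:9]=[N:3][C@@H:8](OC(F)(F)F)[C@H:5]1C`. The step drawn here, read from left to right, is a 1,3-dipolar cycloaddition of an azide to an alkene.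

Reading the two sides against each other, N7-C5 and N3-C8 are the bonds that form. N7 thus ends up tied to the carbon with the methyl group, and N3 to the carbon with the trifluoromethoxy group. C5-C8 drops to a single bond, and N7-N9 drops to a single bond as well. The drawn product holds a five-membered ring of three nitrogens and two carbons, with the methanesulfonyl group still on a ring nitrogen and the methyl and trifluoromethoxy groups on the neighbouring ring carbons.

The drawing gives the connectivity; the energies belong to the calculation. What follows is electronic energy at B3LYP-D3(BJ)/def2-SVP in the gas phase, with each barrier counted from the complex of the two partners, wherever nothing else is named. Charges are IAO charges and bond orders are Wiberg bond orders in the IAO basis.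

N7 with C5 and N3 with C8 are the atom pairs to watch along the path. 1% into the stretch of the path in which the bonds change, the electronic energy at B3LYP-D3(BJ)/def2-SVP in the gas phase stands at 15.2 kcal/mol above the complex of the two partners; N7-C5 is 2.49 Å long (bond order 0.05), N3-C8 is 2.63 Å long (0.05).

Where on the path does the transition state lie? The transition state comes at 43% of the stretch of the path in which the bonds change. How high does it stand? The calculation gives a 24.0 kcal/mol barrier above the complex of the two partners, in electronic energy at B3LYP-D3(BJ)/def2-SVP in the gas phase. Beside that figure stands a 28.3 kcal/mol barrier above the complex of the two partners, in electronic energy at ωB97M-V/def2-TZVP//B3LYP-D3(BJ)/def2-SVP in the gas phase. How far have the two forming bonds come there in bond order? At the transition state the two forming bonds stand, on average, at 34% of their change in bond order; under 40% counts as early and over 60% as late, so it is early; the per cent of the stretch measures something else, the place on the way. For the route as a whole, the path has a single stage.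

Towards the close of the stretch, N7-C5 and N3-C8 are again the bonds to read. 99% into the stretch of the path in which the bonds change, the electronic energy at B3LYP-D3(BJ)/def2-SVP in the gas phase stands at 6.1 kcal/mol below the complex of the two partners; N7-C5 is 1.62 Å long (bond order 0.86), N3-C8 is 1.52 Å long (0.95). From the point at 99% of that stretch the energy has 11.9 kcal/mol yet to fall to the minimum at the product end of the path. The step comes with a reaction energy of -18.0 kcal/mol between the minima at the two ends of the path, in electronic energy at B3LYP-D3(BJ)/def2-SVP in the gas phase.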